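Look at the two structures the way the forecaster did, with nothing else to hand. The forecaster pictured the step as the formyl carbon walking across a chain of three carbons. Here is the starting material, `C=[C:7]([CH:2]=O)/[C:6](C)=[CH:4]\O`, and here is what it becomes, `C=[C:7]=[C:6](C)[CH:4](O)[CH:2]=O`. You can read the bookkeeping straight off the drawings. C2 is the formyl carbon, and at the start it is attached to C7, the carbon that also carries the terminal methylene group. C7 is joined to C6, which bears the methyl group, and C6 is joined to C4, which bears the hydroxyl group. In the product C2 sits on C4. So C7-C2 breaks and C4-C2 forms, while C6-C7 rises to a double bond and C6-C4 drops to a single bond. The reacting atoms C2, C7, C6 and C4 make up a ring of four atoms at the transition state.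

What did the forecaster make of the cost? It reasoned that the carbonyl group of the migrating carbon could ease the bridging. It thought that the hydroxyl group would help the new bond at C4 along. The forecaster argued that the backbone would nevertheless have to reorganise into cumulated double bonds, and that the conjugation of the starting material would be given up. The forecaster expected the barrier to reflect both the help and the cost.

And the geometry? The forecaster pictured the migrating carbon bridging both ends of the chain. It expected both partial bonds to be stretched at the transition state, and it expected the forming one to be the shorter of the two. The forecaster judged that making and breaking would stand at like extents, and it concluded that the transition state should be central.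

Now turn to the optimised structures, and start with the bond that has to go. The reactant has C7-C2 at 1.50 Å at the reactant end of the path. How long is it at the saddle point? There you find C7-C2 at 2.06 Å at the transition state. On this breaking bond, the forecast of 2.20 Å for C7-C2 was 0.14 Å too long, which counts as a hit.

Next comes the bond that has to be made. The saddle point shows C4-C2 at 2.03 Å, and the path finishes with C4-C2 at 1.53 Å at the product end of the path. The blind forecast of 2.15 Å for C4-C2 at the transition state was 0.12 Å too long, which counts as a hit.

Lengths tell you where the atoms are. How far has the bonding itself come? One convention before we go on: charges are IAO charges and bond orders are Wiberg bond orders in the IAO basis, at B3LYP-D3(BJ)/def2-SVP. The computed saddle point has C7-C2 with a bond order of 0.40 at the transition state and C4-C2 with a bond order of 0.39. Along the backbone it has C6-C7 with a bond order of 1.24 and C6-C4 with a bond order of 1.22. Put as progress, C7-C2 has made 62% of its change in bond order, and C4-C2 has made 41% of its change in bond order. By this measure breaking has run ahead of making, whereas the forecaster had expected like extents. On average the two forming and breaking bonds stand at 52% of their change in bond order. Where on the path does that place the saddle point? The blind forecast that the transition state would be central holds: the saddle point is central.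

That leaves the height of the climb, the question you have been waiting for. A word on how the energies are counted: what follows is electronic energy at ωB97M-V/def2-TZVP on geometries from B3LYP-D3(BJ)/def2-SVP in the gas phase wherever nothing else is named, with each barrier counted from the minimum at the reactant end of the path. For the migration of C2 the calculation finds a 71.9 kcal/mol barrier in electronic energy above the minimum at the reactant end of the path at ωB97M-V/def2-TZVP//B3LYP-D3(BJ)/def2-SVP in the gas phase. Set against that number, the blind forecast of 40.0 kcal/mol for the barrier in electronic energy above the minimum at the reactant end of the path at ωB97M-V/def2-TZVP//B3LYP-D3(BJ)/def2-SVP in the gas phase was 31.9 kcal/mol too low.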